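`C[C:4](=[CH:8][CH-:10][N+:6](c1ccc([N+](=O)[O-])cc1)=[CH2:7])[CH3:3]>>C[C:4](/[CH:8]=[CH:10]\[N:6](c1ccc([N+](=O)[O-])cc1)[CH3:7])=[CH2:3]`

`COC(=O)C[N+:6](=[CH2:7])[CH-:10][CH:8]=[C:4](C)[CH3:3]>>COC(=O)C[N:6]([CH3:7])/[CH:10]=[CH:8]\[C:4](C)=[CH2:3]`

Taken from left to right as drawn, each of the two reactions is a [1,6] shift of hydrogen from a methyl group, cis to the dipole on the far carbon of the vinyl group, to the methylene end of a vinyl azomethine ylide, giving an N-methyl-1-aminodiene.

The 4-nitrophenyl member and the (methoxycarbonyl)methyl member share the same working part, atom for atom. On the left-hand side of each stands a vinyl azomethine ylide. N6 carries a plus charge and a double bond to the methylene carbon C7, and C10, bonded to N6, carries a minus charge. C10 is bonded to C8, and C8 is double-bonded to C4. C4 holds two methyl groups, and C3, which carries H3, is one of them.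

On the right-hand side of each stands the aminodiene, with no formal charge on N6 or C10. C7 is now a methyl group on N6, and C3 is a methylene end on C4.

Between the two sides, one bond is new, H3-C7, and one is gone, H3-C3. C3-C4 rises to a double bond, C8-C10 rises to a double bond, C4-C8 drops to a single bond and N6-C7 drops to a single bond.

The one changed group is the group on N6. In the 4-nitrophenyl member, one ring carbon of a benzene ring is bonded to N6, with the nitro group para to N6. In the (methoxycarbonyl)methyl member, a methylene carbon is bonded to N6 and carries the methyl ester group. On both sides the group stands on N6, one of the atoms whose bonds change. C3 lies at the other end of the chain from N6, past C10, C8 and C4.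

Reactants and products keep their gas-phase structures, and the solvent model is applied to these in a single-point calculation; for both members the reaction energy is taken between the reactant and the product, each at its lowest located minimum, right-hand side less left-hand side; a difference of 1.0 kcal/mol or less is too close to call; above that, the lower reaction energy is the more negative or less positive one; the four reaction energies are electronic energies, computed at B3LYP-D3(BJ)/def2-SVP.

The 4-nitrophenyl member's reaction energy in the gas phase amounts to -28.4 kcal/mol, the (methoxycarbonyl)methyl member's to -23.9 kcal/mol, so that the 4-nitrophenyl member lies 4.5 kcal/mol lower.

In a conductor-like polarizable continuum model of toluene the 4-nitrophenyl member shows a reaction energy of -29.0 kcal/mol, the (methoxycarbonyl)methyl member one of -23.2 kcal/mol, so that the 4-nitrophenyl member lies 5.8 kcal/mol lower.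

The (methoxycarbonyl)methyl member's reaction energy less the 4-nitrophenyl member's equals the energy of an exchange on paper, in which the (methoxycarbonyl)methyl member's reaction runs forwards and the 4-nitrophenyl member's backwards.

The shifts from the gas phase to the conductor-like model of toluene are -0.6 kcal/mol (the 4-nitrophenyl member) and +0.7 kcal/mol (the (methoxycarbonyl)methyl member); with its sign, the difference is +4.5 kcal/mol before and +5.8 kcal/mol after the change, 1.3 kcal/mol apart.

Within the class (58 counted pairs from 63 reactions), 0.7 kcal/mol is the median size of a difference's change, 0.4 kcal/mol that of a reaction energy's shift; in eight pairs out of ten the change is 1.0 kcal/mol or less; 51 pairs can be ranked in the gas phase, and in the conductor-like model of toluene the ranking is unchanged in 51, reversed in none and lost, as too close, in none; the pairs counted for the class include this pair.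

Looking ahead to the next pair of this class, the difference in the gas phase is kept as the estimate in the conductor-like model of toluene, with 1.0 kcal/mol either way covering eight cases out of ten; in 51 of the 51 ranked pairs the lower member stays the same; here the difference is no steadier than a single reaction energy, whose median shift is 0.4 kcal/mol against 0.7 kcal/mol; the counts compare one setting with the other and give no verdict on the continuum model.

This pair's own difference changes by 1.3 kcal/mol between the two settings, outside the rule's 1.0 kcal/mol; the 4-nitrophenyl member stays the lower member, in the gas phase and in the conductor-like model of toluene.

How often such an estimate holds was counted on some computed cases of the class; for further cases it may hold less often.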